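`c1nccc(c1)[CH2:7][N:3]([C:4](C(=O)NCC=C)(C)C)[C:1]([c:5]1cncc[cH:6]1)=[O:2]`

The bond that turns here joins the carbonyl carbon C1 to the nitrogen N3, in this molecule: `c1nccc(c1)[CH2:7][N:3]([C:4](C(=O)NCC=C)(C)C)[C:1]([c:5]1cncc[cH:6]1)=[O:2]`. The step is a turn about the carbon-nitrogen bond in a tertiary amide. On N3 you find the methylene C7, which carries a pyridine ring, and the fully substituted carbon C4, which carries a pair of methyl groups and a secondary amide arm. Geometries and energies were obtained with a neural network potential, OrbMol v2. C1 holds the oxygen O2 and, through C5, a second pyridine ring. Which atom of N3 shares the side of O2? The side of O2 is held by C7 in the form it leaves and by C4 in the form it reaches.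

The forecaster saw the kind of step, the drawing and a short note on the start, and no number. The forecaster reasoned that at the start the bulky C4 pressed against the ring on C1 while only the slim C7 faced the small O2, and that this crowding would twist the amide and the ring, weaken the nitrogen-to-carbonyl conjugation and raise the starting energy. After rotation, it judged, C4 would sit beside the less demanding O2 and C7 beside the ring, and that relief would make the end lower. It added that the amide hydrogen of the arm could reach O2 in the gas phase and help further, though a competing contact with a pyridine nitrogen might take some of this back. It thought the barrier should be modest for a tertiary amide, as the gas phase gave the planar form no polar surroundings, the aryl group competed for the carbonyl and the start was already strained, while the electron-poor ring pushed slightly the other way. At the transition state it pictured the nitrogen lone pair disconnected from the carbonyl and the nitrogen turning pyramidal, which left the axis stretched toward a single bond.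

What did the calculation find? Barriers count from the starting minimum, in gas-phase electronic energy, unless noted. The step costs a climb of 7.5 kcal/mol in electronic energy to the saddle point. The barrier rests on one starting conformer. On the barrier in electronic energy the forecaster offered 12.5 kcal/mol, which is 5.0 kcal/mol too high. Add the thermal terms and you reach 7.6 kcal/mol as the free energy of activation at 298 K and one atmosphere (Grimme's treatment of low modes). The same surface gives 10.9 kcal/mol in electronic energy for the reverse step.

How do the ends compare? The second minimum sits 3.4 kcal/mol below the first in electronic energy. The guess for end minus start in electronic energy, -3.0 kcal/mol, came out 0.4 kcal/mol too high. In free energy at 298 K the end lies at -2.9 kcal/mol against the start. OrbMol v2 stands in for ωB97M-V in def2-TZVPD.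

What happens along the axis? C1-N3 is 1.37 Å in the form it leaves, 1.43 Å in the transition state and 1.37 Å in the form it reaches. The guess for the axis at the transition state, 1.45 Å, proved 0.02 Å too long. The total of the bond angles around N3 is 359° in the form it leaves, about 355° at the saddle point and 357° in the form it reaches. Now follow the atoms on N3. In the form it leaves the torsion O2-C1-N3-C4 is about 180°, at the saddle point 83°, in the form it reaches about 10°. In the form it leaves the dihedral angle O2-C1-N3-C7 is about -15°, at the saddle point -73°, in the form it reaches about -150°. At the saddle point C7 and C4 straddle the carbonyl plane and lean toward O2. At the saddle point C1-O2 comes to 1.21 Å; it is 1.22 Å in the form it leaves and 1.22 Å in the form it reaches. C1-C5 goes from 1.50 Å in the form it leaves to 1.49 Å at the transition state and to 1.50 Å in the form it reaches. Does the ring on C1 stay put? The group joined through C1-C5 turns as well. The departure from flat about C1-C5 is about 85° in the form it leaves, about 5° at the transition state and about 50° in the form it reaches. Just one of the two paths over the top was calculated.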